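In `FC(F)(F)c1ccc(C2([S@@H+:5][SiH2-:2])CC2)cc1>>FC(F)(F)c1ccc(C2([S:5][SiH3:2])CC2)cc1`, the bond S5-H5 has to break and the bond Si2-H5 has to form. The step drawn here, read from left to right, is a shift of a hydrogen from sulfur to silicon in the Lewis adduct of a silylene with a single thiol molecule, the second half of the insertion into the S-H bond, computed in the gas phase. The reactant as drawn has a formal positive charge on S5 and a formal negative charge on Si2, and the product has neither. S5 and Si2 are bonded to each other in both structures, so H5 passes between two neighbouring atoms. The remainder of the molecule is a cyclopropane ring, one carbon of which bears a benzene ring with a trifluoromethyl group para to that carbon. That same carbon holds S5 on both sides of the arrow.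

How high is the saddle point of this shift? What becomes of that height when the bare electronic energy gives way to other kinds of energy? And from which minimum is the height counted? One saddle point can carry several barriers, each correct for what it counts.

The setting, unless another is named: electronic energy, ωB97M-V/def2-TZVP//B3LYP-D3(BJ)/def2-SVP, the gas phase, with a barrier measured from the reactant at its lowest located minimum. On this footing, the calculation arrives at a barrier that comes to 19.3 kcal/mol above the reactant at its lowest located minimum, in electronic energy at ωB97M-V/def2-TZVP//B3LYP-D3(BJ)/def2-SVP in the gas phase. The next rung of the ladder brings a barrier that comes to 16.8 kcal/mol above the reactant at its lowest located minimum, in electronic energy with zero-point energy at ωB97M-V/def2-TZVP//B3LYP-D3(BJ)/def2-SVP in the gas phase. Thermal terms then lead to a barrier that comes to 16.7 kcal/mol above the reactant at its lowest located minimum, in enthalpy at ωB97M-V/def2-TZVP//B3LYP-D3(BJ)/def2-SVP in the gas phase. The step to the harmonic treatment of the entropy yields a barrier that comes to 16.5 kcal/mol above the reactant at its lowest located minimum, in free energy (harmonic, 1 atm) at ωB97M-V/def2-TZVP//B3LYP-D3(BJ)/def2-SVP in the gas phase.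

The treatment of low modes after Grimme places the entropy of each vibration between that of a harmonic oscillator and that of a free rotor, the closer to the rotor the softer the vibration, while zero-point energy and enthalpy stay harmonic. With this treatment in place comes a barrier that comes to 16.7 kcal/mol above the reactant at its lowest located minimum, in free energy (low modes after Grimme, 1 atm) at ωB97M-V/def2-TZVP//B3LYP-D3(BJ)/def2-SVP in the gas phase.

The standard state is the last thing on the ladder to change. The harmonic treatment now shows a barrier that comes to 16.5 kcal/mol above the reactant at its lowest located minimum, in free energy (harmonic, 1 M) at ωB97M-V/def2-TZVP//B3LYP-D3(BJ)/def2-SVP in the gas phase. The low-mode treatment shows a barrier that comes to 16.7 kcal/mol above the reactant at its lowest located minimum, in free energy (low modes after Grimme, 1 M) at ωB97M-V/def2-TZVP//B3LYP-D3(BJ)/def2-SVP in the gas phase.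

There remains the starting point of the count. The barriers so far are counted from the zero named at the outset. The minimum at the reactant end of the path is a starting point of its own. Counted from there, the computed height is a barrier that comes to 17.0 kcal/mol above the minimum at the reactant end of the path, in electronic energy at ωB97M-V/def2-TZVP//B3LYP-D3(BJ)/def2-SVP in the gas phase.

Where does the step lead? The step shows a -46.9 kcal/mol reaction energy between the minima at the two ends of the path, in electronic energy at B3LYP-D3(BJ)/def2-SVP in the gas phase. The same step carries a -48.2 kcal/mol reaction energy between the minima at the two ends of the path, in electronic energy at ωB97M-V/def2-TZVP//B3LYP-D3(BJ)/def2-SVP in the gas phase.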